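What happens when this sulfur-tipped chain meets the alkene on the nitrogen ring, and how high is the barrier?

Let's take it slowly and start with the groups on the reacting atoms. In `FC(F)(F)[C:4]#[N+:3][S-:5]` the chain runs C4, N3, S5. C4 carries the trifluoromethyl group and is triple-bonded to N3. N3 bears the formal plus charge, and S5, at the end of the chain, bears the formal minus charge and has no other substituent. In `[CH2:8]=[C:1](C)c1cccnc1` the two ends of the alkene are different. C1 carries a methyl group and a ring that holds one nitrogen, attached with one ring carbon between the point of attachment and the ring nitrogen. C8 is a methylene end with two hydrogens.

Now here is the reaction as drawn: `FC(F)(F)[C:4]#[N+:3][S-:5].C[C:1](c1cccnc1)=[CH2:8]>>C[C@@:1]1(c2cccnc2)[S:5][N:3]=[C:4](C(F)(F)F)[CH2:8]1`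

Follow the labels across the arrow, one atom at a time. S5 ends up on the substituted alkene carbon, C1, and C4 ends up on the methylene end, C8. The chain and the alkene are joined at both ends, so C1, S5, N3, C4 and C8 make up a five-membered ring in `C[C@:1]1(c2cccnc2)[CH2:8][C:4](C(F)(F)F)=[N:3][S:5]1`. Two bonds form in the same step, C4-C8 and S5-C1. C8-C1 drops to a single bond, and C4-N3 is drawn as a double bond in the ring. The formal charges on N3 and S5 are gone from the drawn product. C1 now holds four different groups: the methyl group, the nitrogen ring, S5 and C8.

So how high is the pass between these structures?

Each number in a solvent rests on single points at the gas-phase geometries, in electronic energy at B3LYP-D3(BJ)/def2-SVP, and is set against the gas phase; the barrier is counted from the complex of the two partners; up to 0.5 kcal/mol counts as about the same.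

The calculation finds a barrier of 6.3 kcal/mol in the gas phase.

With the conductor-like model, acetonitrile leaves the barrier unchanged to the tenth of a kcal/mol; toluene leaves it unchanged to the tenth of a kcal/mol: both count as about the same as in the gas phase.

With SMD, acetonitrile leaves the barrier unchanged to the tenth of a kcal/mol; toluene leaves it unchanged to the tenth of a kcal/mol: both count as about the same as in the gas phase.

Which of the two continuum models is used, the conductor-like one or SMD, moves the barrier by no more than 0.5 kcal/mol for either solvent.

The charges are IAO charges.

The labelled atoms are C1 and C8 of the alkene and C4, N3 and S5 of the chain: C4-C8 and S5-C1 form between them, C8-C1 drops to a single bond, and C4-N3 goes from the triple bond to the double bond as drawn.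

The labelled atoms bear 0.14 e more charge, whatever its sign, at the transition state than at the reactant end of the path.

Of every 100 steps computed alike whose labelled atoms bear over 0.10 e more charge, signs aside, at the transition state, acetonitrile in the conductor-like model lowers the barrier in 64, leaves it about the same in 20 and raises it in 16: this step is one of the 20 with about the same barrier; in SMD acetonitrile leaves this step's barrier about the same.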